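You asked: how high is the barrier for `C/[C:5]([CH:4]=[CH2:2])=[CH:9]\COC/[CH:6]=[CH:7]/F>>C[C:5]1=[CH:4][CH2:2][C@@H:7](F)[C@@H:6]2COC[C@H:9]12`, and what does its transition state look like?

On seeing these structures, the forecaster thought that neither partner was strongly activated, since the alkene C6-C7 carried only a fluorine and the diene only one alkyl group. The step drawn here, read from left to right, is an intramolecular Diels-Alder reaction.

Before we follow that reasoning further, read the drawing with me, atom by atom. The diene runs through C2, C4, C5 and C9, and the methyl group stands on C5. The alkene is C6-C7, and the fluorine stands on C7. An ether link of three atoms, a methylene, the oxygen and a second methylene, joins C9 to C6. Two bonds form, C2-C7 and C9-C6. C4-C5 rises to a double bond. C2-C4 drops to a single bond, and so do C5-C9 and C7-C6. The product has a six-membered ring fused to a five-membered ring, and that second ring holds the oxygen.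

Now back to the forecast. The forecaster reasoned that these weakly activated partners would give a thermal closure with a barrier of some height. It expected the tether to lower that barrier somewhat, by holding the partners in reach and closing a five-membered ring. It guessed a single figure for the barrier, and it guessed a length for each new bond. The forecaster reasoned that the tether would pull C9 and C6 together. It expected C9-C6 to be the shorter bond and the more advanced one. It expected C2-C7 to be the longer bond because the fluorine-bearing C7 should resist rehybridization slightly. The forecaster judged from the partly formed bonds and the reorganization around them that the transition state would be central, midway between reactant and product.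

Keep those thoughts in mind as we turn to the computed structures. We take the geometry now and keep the barrier for the end, one item at a time. The saddle point in question is the cis one: the two rings meet at C9-C6, and the two atoms on its carbons that lie in neither ring are on the same side of that bond, so the ring fusion is cis.

Start at the methylene end of the diene. Once closed, the new bond gives a C2-C7 distance of 1.52 Å at the product end of the path. The saddle point has a C2-C7 distance of 2.28 Å at the transition state. The forecast of 2.40 Å for C2-C7 was 0.12 Å too long, which counts as a hit.

Then go to the other end of the diene, where the tether sits. The closed ring has a C9-C6 distance of 1.54 Å at the product end of the path. The optimised saddle point has a C9-C6 distance of 2.24 Å at the transition state. As for this second bond, the forecast of 2.15 Å for C9-C6 was 0.09 Å too short, which counts as a hit. Set side by side, C2-C7 at the transition state, 2.28 Å, is longer than C9-C6, 2.24 Å.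

Distances are one measure, and bond orders are another. One more convention comes in here: by bond order is meant the Wiberg bond order in the IAO basis, by charge the IAO charge, at B3LYP-D3(BJ)/def2-SVP. For the two new bonds, the bond order of C2-C7 at the transition state, 0.33, and that of C9-C6, 0.32, are about the same. Around the diene, the calculation has C2-C4 with a bond order of 1.54 at the transition state, C4-C5 with a bond order of 1.34 and C5-C9 with a bond order of 1.46. The alkene shows C7-C6 with a bond order of 1.50. On average the two forming bonds stand at 33% of their change in bond order. On the look of the transition state, the blind forecast that the transition state would be central does not hold: this is an early transition state. Along the path the bonds change in one stage, and along the path C2-C7 and C9-C6 change together.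

That leaves the energy, which was the first half of your question. The setting, unless another is named: electronic energy with zero-point energy, ωB97M-V/def2-TZVP//B3LYP-D3(BJ)/def2-SVP, the gas phase, with a barrier measured from the minimum at the reactant end of the path. The step as a whole comes with a -44.3 kcal/mol reaction energy in electronic energy with zero-point energy between the minima at the two ends of the path at ωB97M-V/def2-TZVP//B3LYP-D3(BJ)/def2-SVP in the gas phase.

What of a continuum medium? At B3LYP-D3(BJ)/def2-SVP, in electronic energy, the SMD (solvation model based on density) continuum model of acetonitrile in place of the gas phase moves the barrier, counted from the reactant at its lowest located minimum, by 0.1 kcal/mol: the two values count as about the same. At B3LYP-D3(BJ)/def2-SVP, in electronic energy, the SMD (solvation model based on density) continuum model of toluene in place of the gas phase moves the barrier, counted from the reactant at its lowest located minimum, by 0.0 kcal/mol: the two values count as about the same.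

Now the height of the saddle point itself. One set of structures, the saddle point and the minima on both sides as optimised at B3LYP-D3(BJ)/def2-SVP, gives a barrier in electronic energy with zero-point energy above the minimum at the reactant end of the path in the gas phase of 20.7 kcal/mol at B3LYP-D3(BJ)/def2-SVP, 18.8 kcal/mol at PBE0-D3(BJ)/def2-SVP, 20.5 kcal/mol at PBE0-D3(BJ)/def2-TZVP, 27.0 kcal/mol at ωB97X-D/6-311+G(d,p) and 26.2 kcal/mol at ωB97M-V/def2-TZVP. The blind forecast of 27.0 kcal/mol for the barrier in electronic energy with zero-point energy above the minimum at the reactant end of the path at ωB97M-V/def2-TZVP//B3LYP-D3(BJ)/def2-SVP in the gas phase was 0.8 kcal/mol too high, which counts as a hit.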